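`C[C:9]1=[C:5](c2cccc(F)c2)[C@@H:2]2CC[C@H:8]1[C:1]2=[O:4]>>C[C:9]1=[CH:8]CC[CH:2]=[C:5]1c1cccc(F)c1.[C-:1]#[O+:4]`

`C[C:9]1=[C:5](c2ccncc2)[C@@H:2]2CC[C@H:8]1[C:1]2=[O:4]>>C[C:9]1=[CH:8]CC[CH:2]=[C:5]1c1ccncc1.[C-:1]#[O+:4]`

Each of the two reactions drawn here, read from left to right, is a cheletropic loss of carbon monoxide from a cyclic ketone to a diene.

The 3-fluorophenyl member and the 4-pyridyl member share one core: a bridged bicyclic ketone, built from a six-membered carbon ring spanned by a one-carbon carbonyl bridge. The carbonyl carbon C1 carries O4 and is bonded to the two bridgehead carbons, C2 and C8. The ring double bond is C5-C9, with C5 joined to C2 and C9 joined to C8. C9 carries a methyl group, and two methylene groups link C2 to C8 to complete the ring.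

The drawn change is the same for both members. C2-C1 breaks and C8-C1 breaks; no bond forms between atoms that were apart. C1 leaves with O4 as carbon monoxide, and C1-O4 rises to the triple bond drawn for that molecule. In the ring, C2-C5 rises to a double bond, C9-C8 rises to a double bond, and C5-C9 drops to a single bond. The other product of each reaction is a six-membered ring diene that keeps the methyl group and the aromatic ring.

One group differs: the aromatic ring on C5. The 3-fluorophenyl member has a benzene ring with a fluorine at its meta position, and the 4-pyridyl member has a pyridine ring attached through the carbon opposite its nitrogen. C5 keeps this group throughout and stands next to C2, an atom that loses its bond to C1.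

At 1.0 kcal/mol or less a gap counts as too close to call; all barriers here are electronic energies from one level, B3LYP-D3(BJ)/def2-SVP; the zero of both barriers is the reactant at its lowest located minimum; no structure is optimised anew in the solvent model: the geometries are the gas-phase ones.

For the 3-fluorophenyl member the barrier in the gas phase is 36.5 kcal/mol, for the 4-pyridyl member it is 37.8 kcal/mol: the 3-fluorophenyl member has the lower barrier, by 1.3 kcal/mol.

In a conductor-like polarizable continuum model of acetonitrile one finds a barrier of 38.7 kcal/mol for the 3-fluorophenyl member and of 40.1 kcal/mol for the 4-pyridyl member, a gap of 1.4 kcal/mol with the 3-fluorophenyl member as the lower.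

The change from the gas phase to the conductor-like model of acetonitrile moves the 3-fluorophenyl member's barrier by +2.2 kcal/mol and the 4-pyridyl member's by +2.3 kcal/mol: the gap (the 4-pyridyl member's barrier less the 3-fluorophenyl member's) goes from +1.3 kcal/mol to +1.4 kcal/mol and so moves by 0.1 kcal/mol.

For the 320 pairs counted in this class, which 264 reactions make up, by size, the median move is 2.0 kcal/mol for a barrier and 0.3 kcal/mol for a gap, and eight gaps of ten move by 0.6 kcal/mol or less; 131 of the pairs have a gap that is called in the gas phase: in the conductor-like model of acetonitrile the order is kept in 116 of these, turned round in none and too close to call in 15; this pair is among those counted.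

For a further pair of this class, the gap in the gas phase stands for the gap in the conductor-like model of acetonitrile, give or take 0.6 kcal/mol in eight cases of ten; a single barrier is another matter: its median move, 2.0 kcal/mol, is at least twice the gap's, 0.3 kcal/mol; these numbers leave aside how near the continuum model comes to the truth.

Worked on this pair: a move of 0.1 kcal/mol, within the allowance of 0.6 kcal/mol; the 3-fluorophenyl member has the lower barrier in the gas phase and in the conductor-like model of acetonitrile alike: the order holds.

How often such an estimate holds was counted on some computed cases of the class; for further cases it may hold less often.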